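The forecaster thought of the ring before anything else. Let us draw the step as it stands: `O=[c:6]1[o:1][c:3](-c2ccc(Oc3ccccc3)o2)[n:7][s:2]1>>O=[C:6]=[O:1].c1ccc(Oc2ccc([C:3]#[N+:7][S-:2])o2)cc1`. The step drawn here, read from left to right, is a loss of carbon dioxide from a 1,3,4-oxathiazol-2-one to a nitrile sulfide. Reading the left side, we have a five-membered ring of O1, C3, N7, S2 and C6. C6 carries the exocyclic oxygen, and C3 carries the furan ring with its phenoxy group. On the right, C6 and O1 have left with the exocyclic oxygen as carbon dioxide, while C3, N7 and S2 stay on the furan ring. The two bonds that break are C3-O1 and S2-C6. C6-O1 rises to a double bond, and C3-N7 is drawn triple on the right.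

Now the reasoning from these structures alone. The forecaster expected the furyl group on C3 to stabilise the developing dipole and to lower the climb somewhat. It reasoned that fragmentations releasing carbon dioxide would need heating. The stabilisation of the reactant ring would have to be given up, and that loss should cost energy. The forecaster concluded with a single figure for the barrier.

For the geometry the forecaster argued from intrinsic bond lengths. It reasoned that S2-C6 would be long and weak to begin with and would stretch furthest at the saddle. It expected C3-O1 to be shorter and stiffer, and it expected the cleavage of that bond to lag. The forecaster reasoned that the fragmentation would be electronically uphill, but that each bond would be only partly broken at the saddle. It concluded that the transition state would be central.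

We turn to the energies: the level is M06-2X/def2-TZVP//B3LYP-D3(BJ)/def2-SVP in the gas phase and the energies are given in electronic energy, unless something else is named; a barrier is counted from the minimum at the reactant end of the path. Keeping the structures of the saddle point and of the minima on both sides as B3LYP-D3(BJ)/def2-SVP gave them, the barrier in electronic energy above the minimum at the reactant end of the path in the gas phase is 32.2 kcal/mol at B3LYP-D3(BJ)/def2-SVP, 32.3 kcal/mol at B3LYP-D3(BJ)/6-31G(d), 31.4 kcal/mol at B3LYP-D3(BJ)/def2-TZVP, 38.6 kcal/mol at PBE0-D3(BJ)/def2-TZVP and 39.5 kcal/mol at M06-2X/def2-TZVP. The blind forecast of 32.0 kcal/mol for the barrier in electronic energy above the minimum at the reactant end of the path at M06-2X/def2-TZVP//B3LYP-D3(BJ)/def2-SVP in the gas phase was 7.5 kcal/mol too low. For the whole step we write down a 13.8 kcal/mol reaction energy in electronic energy between the minima at the two ends of the path at M06-2X/def2-TZVP//B3LYP-D3(BJ)/def2-SVP in the gas phase.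

We now change the surroundings of the molecule on the board. Going from the gas phase to a conductor-like polarizable continuum model of toluene at B3LYP-D3(BJ)/def2-SVP, in electronic energy, lowers the barrier, counted from the reactant at its lowest located minimum, by 1.3 kcal/mol. Going from the gas phase to a conductor-like polarizable continuum model of acetonitrile at B3LYP-D3(BJ)/def2-SVP, in electronic energy, lowers the barrier, counted from the reactant at its lowest located minimum, by 2.6 kcal/mol.

Next we take the sulfur-carbon bond of the ring. The reactant shows an S2-C6 distance of 1.79 Å at the reactant end of the path, and the saddle point shows an S2-C6 distance of 2.10 Å at the transition state. The forecast of 2.35 Å for S2-C6 was 0.25 Å too long. The carbon-oxygen bond of the ring is the other one we need. Here the reactant has a C3-O1 distance of 1.36 Å at the reactant end of the path, and the saddle point has a C3-O1 distance of 2.04 Å at the transition state. The forecast of 1.85 Å for C3-O1 was 0.19 Å too short.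

How far have the bonds come, then? We need a convention for that question: charges are IAO charges and bond orders are Wiberg bond orders in the IAO basis, at B3LYP-D3(BJ)/def2-SVP. For the two breaking bonds we read C3-O1 with a bond order of 0.27 at the transition state and S2-C6 with a bond order of 0.61. Beside them on the board we write C3-N7 with a bond order of 2.15 and C6-O1 with a bond order of 1.50. Sulfur carries 0.35 e on S2 at the reactant end of the path and 0.15 e on S2 at the transition state. The ring oxygen carries -0.29 e on O1 at the reactant end of the path and -0.45 e on O1 at the transition state.

We can now put the progress of each bond into words. C3-O1 has covered 74% of the way to its product bond order, and S2-C6 has covered 42% of the way to its product bond order. The two breaking bonds have made 58% of their change in bond order on average. Along the path C3-O1 changes before S2-C6. The blind forecast that the cleavage of C3-O1 would lag does not hold. For the saddle point as a whole we note a synchronicity of 0.72 at the transition state. Along the path the bonds change in one stage. The blind forecast that the transition state would be central holds: the saddle point is central.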